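`C1C[N+:5]([O-:4])=[CH:6]C1.c1coc(C[C:8]#[CH:1])n1`

Which bonds change when these two molecules combine?

Begin with the ring of five atoms in which the bonds change: O4, N5 and C6 come from one molecule, C8 and C1 from the other. The reaction as drawn is `C1C[N+:5]([O-:4])=[CH:6]C1.c1coc(C[C:8]#[CH:1])n1>>c1coc(C[C:8]2=[CH:1][C@H:6]3CCC[N:5]3[O:4]2)n1`. As drawn, from left to right, this step is a 1,3-dipolar cycloaddition of a nitrone to an alkyne.

Let us read the two sides slowly. In `[O-:4][N+:5]1=[CH:6]CCC1`, N5 carries a formal positive charge and O4, bonded to it, a formal negative charge. O4 has no other bond. N5 is also doubly bonded to C6, which carries one hydrogen. That molecule holds a ring of five atoms, closed by three methylene groups. In `[CH:1]#[C:8]Cc1ncco1`, C8 and C1 are joined by a triple bond. C1 is the terminal carbon and carries one hydrogen, while C8 carries a methylene group that leads to a further ring, one that holds an oxygen and a nitrogen.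

Now to the bonds. Two bonds form: C6-C1 and O4-C8. So the terminal carbon C1 goes to C6, and C8 goes to O4. C6-N5 drops to a single bond, and C1-C8 drops to a double bond, as the product `[CH:1]1=[C:8](Cc2ncco2)[O:4][N:5]2CCC[C@H:6]12` shows. The new ring shares N5 and C6 with the ring already present in the first molecule.

Now we follow the path from the reactant end. Barriers are counted from the complex of the two partners; unless something else is named they are given in electronic energy, in the gas phase, at B3LYP-D3(BJ)/def2-SVP. The bond orders are of Wiberg's kind, in the IAO basis and the charges are IAO charges. Look at the pairs C6 and C1, and O4 and C8: the point at 3% of the stretch of the path in which the bonds change has an electronic energy at B3LYP-D3(BJ)/def2-SVP in the gas phase of 7.3 kcal/mol above the complex of the two partners, with 2.61 Å for C6-C1 (bond order 0.06), 2.50 Å for O4-C8 (0.06).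

Where does the transition state lie? The transition state lies at 40% of the stretch of the path in which the bonds change.

How high does the path climb to reach it? The calculation finds a barrier of 16.2 kcal/mol above the complex of the two partners, in electronic energy at B3LYP-D3(BJ)/def2-SVP in the gas phase. Beside it stands a barrier of 18.0 kcal/mol above the complex of the two partners, in electronic energy at ωB97M-V/def2-TZVP//B3LYP-D3(BJ)/def2-SVP in the gas phase.

How far have the two forming bonds come at the transition state? At the transition state the two forming bonds stand, on average, at 32% of their change in bond order; under 40% counts as early and over 60% as late, so it is early; the per cent of the stretch measures something else, the place on the way. The path has a single stage.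

Return to the same atoms, C6 and C1, O4 and C8: the point at 49% of the stretch of the path in which the bonds change has an electronic energy at B3LYP-D3(BJ)/def2-SVP in the gas phase of 15.0 kcal/mol above the complex of the two partners, with 2.07 Å for C6-C1 (bond order 0.48), 2.02 Å for O4-C8 (0.41). The path goes on beyond the point at 49% of that stretch: the energy there is still 55.2 kcal/mol above the minimum at the product end of the path. The computed step has a reaction energy between the minima at the two ends of the path, in electronic energy at B3LYP-D3(BJ)/def2-SVP in the gas phase that comes to -40.2 kcal/mol.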